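`C[C:3]#[N+:7][C-:4](C)[C:5](C)=[O:1]>>C[c:3]1[n:7][c:4](C)[c:5](C)[o:1]1`

`CC(C)[C-:4]([N+:7]#[C:3]C)[C:5](C)=[O:1]>>CC(C)[c:4]1[n:7][c:3](C)[o:1][c:5]1C`

As drawn, from left to right, either reaction is a ring closure of a C-acyl nitrile ylide to an oxazole.

The methyl member and the isopropyl member share the same reacting chain of five atoms: C3, N7, C4, C5 and O1. C3 carries a methyl group and is triple-bonded to N7, which bears the positive formal charge. N7 is singly bonded to C4, which bears the negative formal charge. C4 is bonded to C5, the carbon of a ketone carbonyl that also carries a methyl group, and O1 is the carbonyl oxygen. In both members one new bond forms, C3-O1, and it closes the chain into a ring. No atom leaves, and no bond between two atoms is lost. C5-O1 drops to a single bond, C4-C5 rises to a double bond, and C3-N7 goes from a triple bond to a double bond. The one group that is changed sits on C4: a methyl group in the methyl member, an isopropyl group in the isopropyl member. C4 stands one atom away from each end of the new bond, with N7 between it and C3 and C5 between it and O1. Each product is an uncharged oxazole with methyl groups on C3 and C5 and the changed group on C4.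

At 1.0 kcal/mol or less a gap counts as too close to call; both members' barriers are counted from the reactant at its lowest located minimum; the energies in both media rest on the geometries optimised in the gas phase; the numbers compared are electronic energies at B3LYP-D3(BJ)/def2-SVP.

The barriers in the gas phase are 2.1 kcal/mol for the methyl member and 4.5 kcal/mol for the isopropyl member, a gap of 2.4 kcal/mol with the methyl member as the lower.

The methyl member's barrier stands at 3.6 kcal/mol and the isopropyl member's at 5.5 kcal/mol in a conductor-like polarizable continuum model of acetonitrile; the gap is 1.9 kcal/mol, and the lower barrier is the methyl member's.

Between the gas phase and the conductor-like model of acetonitrile the two barriers move by +1.5 kcal/mol (the methyl member) and +1.0 kcal/mol (the isopropyl member); taken as the isopropyl member's barrier less the methyl member's, the gap is +2.4 kcal/mol in the gas phase and +1.9 kcal/mol in the conductor-like model of acetonitrile, a move of 0.5 kcal/mol.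

Taking the counted pairs of the class together, 39 pairs of 40 reactions, the same change of medium moves a barrier by 1.4 kcal/mol in the median and a pair's gap by 0.5 kcal/mol, sizes without sign; eight of ten gaps move by 1.1 kcal/mol or less; where the gap is called in the gas phase, in 22 pairs, the order holds in the conductor-like model of acetonitrile in 14, turns in none and is too close to call in 8; this pair is one of those counted.

Turning to a further pair of the class, the estimate of the gap in the conductor-like model of acetonitrile is the gap in the gas phase, to within 1.1 kcal/mol in eight cases of ten; a single barrier is another matter: its median move, 1.4 kcal/mol, is at least twice the gap's, 0.5 kcal/mol; none of these numbers says how accurate the continuum model is.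

Worked on this pair: a move of 0.5 kcal/mol, within the allowance of 1.1 kcal/mol; the order of the two holds, with the methyl member the lower in the gas phase as in the conductor-like model of acetonitrile.

How often such an estimate holds was counted on some computed cases of the class; for further cases it may hold less often.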